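`CC(C)/[CH:9]=[S+:7]/[O-:6].Fc1c(F)c(F)c([CH:5]=[CH2:2])c(F)c1F`

An isopropyl group sits on C9, which is doubly bonded to S7, and S7 carries O6; as drawn, S7 bears the positive formal charge and O6 the negative one. In the other molecule a pentafluorophenyl ring sits on C5 of the vinyl group, and C2 at the far end is a bare methylene. The step as drawn is `CC(C)/[CH:9]=[S+:7]/[O-:6].Fc1c(F)c(F)c([CH:5]=[CH2:2])c(F)c1F>>CC(C)[C@H:9]1[S:7][O:6][CH2:2][C@H:5]1c1c(F)c(F)c(F)c(F)c1F`.

As drawn, from left to right, this step is a 1,3-dipolar cycloaddition of a sulfine (a thiocarbonyl oxide) to an alkene.

C9-C5 is a new bond and O6-C2 is a new bond. C9-S7 drops to a single bond, and C5-C2 drops to a single bond. The product is a ring of five atoms: C9, S7, O6, C2 and C5.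

The forecaster reasoned that the pentafluorophenyl group lowers the frontier orbitals of the alkene and makes it a good acceptor for the oxygen end of the sulfine. It expected the isopropyl group to add some cost at the carbon end, and it judged that the barrier should still stay below that of a plain styrene. The forecaster reasoned that two pi bonds would be traded for two new sigma bonds. It thought that the weak sulfur-oxygen single bond of the product and the lost delocalization of the sulfine would take back part of that gain. It concluded that the step should be clearly exothermic but not extreme.

For the numbers from here on, the level is ωB97M-V/def2-TZVP//B3LYP-D3(BJ)/def2-SVP in the gas phase and the energies are given in electronic energy, unless something else is named; a barrier is counted from the separated molecules. The calculation finds a barrier of 17.4 kcal/mol in electronic energy above the separated molecules at ωB97M-V/def2-TZVP//B3LYP-D3(BJ)/def2-SVP in the gas phase. As to the height of this saddle point, the blind forecast of 18.0 kcal/mol for the barrier in electronic energy above the separated molecules at ωB97M-V/def2-TZVP//B3LYP-D3(BJ)/def2-SVP in the gas phase came out 0.6 kcal/mol too high, which counts as a hit.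

The other kinds of energy follow in turn. Next comes a barrier of 19.0 kcal/mol in electronic energy with zero-point energy above the separated molecules at ωB97M-V/def2-TZVP//B3LYP-D3(BJ)/def2-SVP in the gas phase. The enthalpy of activation is the enthalpy difference between the saddle point and the starting molecules, with zero-point and thermal energy included. For this quantity the saddle point stands at a barrier of 18.3 kcal/mol in enthalpy above the separated molecules at ωB97M-V/def2-TZVP//B3LYP-D3(BJ)/def2-SVP in the gas phase. Going from electronic energy to enthalpy at B3LYP-D3(BJ)/def2-SVP in the gas phase moves the barrier, counted from the separated molecules, by 0.9 kcal/mol, which counts as about the same. The move to free energy brings a barrier of 33.4 kcal/mol in free energy (harmonic, 1 atm) above the separated molecules at ωB97M-V/def2-TZVP//B3LYP-D3(BJ)/def2-SVP in the gas phase. Treating the low modes after Grimme yields a barrier of 34.2 kcal/mol in free energy (low modes after Grimme, 1 atm) above the separated molecules at ωB97M-V/def2-TZVP//B3LYP-D3(BJ)/def2-SVP in the gas phase. With the molar standard state the calculation arrives at a barrier of 31.5 kcal/mol in free energy (harmonic, 1 M) above the separated molecules at ωB97M-V/def2-TZVP//B3LYP-D3(BJ)/def2-SVP in the gas phase. That standard state combined with the low-mode treatment gives a barrier of 32.3 kcal/mol in free energy (low modes after Grimme, 1 M) above the separated molecules at ωB97M-V/def2-TZVP//B3LYP-D3(BJ)/def2-SVP in the gas phase.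

All of these count from the separated molecules. The reactant end of the path is a minimum of its own. From that minimum the climb comes out as a barrier of 25.2 kcal/mol in electronic energy above the complex of the two partners at ωB97M-V/def2-TZVP//B3LYP-D3(BJ)/def2-SVP in the gas phase. The same starting point, taken in harmonic molar free energy, has a barrier of 28.4 kcal/mol in free energy (harmonic, 1 M) above the complex of the two partners at ωB97M-V/def2-TZVP//B3LYP-D3(BJ)/def2-SVP in the gas phase. Counted from the complex of the two partners the barrier in electronic energy at B3LYP-D3(BJ)/def2-SVP in the gas phase is 11.9 kcal/mol higher than counted from the separated molecules. Keep basis-set superposition in mind: with a double-zeta basis, partners that sit close use each other's basis functions, so the complex and the saddle point both come out a few kcal/mol too low relative to the separated molecules.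

The path ends with a -20.9 kcal/mol reaction energy in electronic energy between the minima at the two ends of the path at ωB97M-V/def2-TZVP//B3LYP-D3(BJ)/def2-SVP in the gas phase. The geometry level has a -25.1 kcal/mol reaction energy in electronic energy between the minima at the two ends of the path at B3LYP-D3(BJ)/def2-SVP in the gas phase. The step also carries a -32.0 kcal/mol reaction energy in electronic energy between the separate, relaxed molecules of the two sides at ωB97M-V/def2-TZVP//B3LYP-D3(BJ)/def2-SVP in the gas phase. The blind forecast of -28.0 kcal/mol for the reaction energy in electronic energy between the separate, relaxed molecules of the two sides at ωB97M-V/def2-TZVP//B3LYP-D3(BJ)/def2-SVP in the gas phase came out 4.0 kcal/mol too high.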